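`CC(C)/[CH:7]=[S+:9]/[O-:6].C1CC([CH:1]=[CH2:5])C1>>CC(C)[C@H:7]1[S:9][O:6][CH2:5][C@@H:1]1C1CCC1`

`CC(C)/[CH:7]=[S+:9]/[O-:6].CC(C)O[CH:1]=[CH2:5]>>CC(C)O[C@H:1]1[C@H:7](C(C)C)[S:9][O:6][CH2:5]1`

Each of the two reactions drawn here, read from left to right, is a 1,3-dipolar cycloaddition of a sulfine (a thiocarbonyl oxide) to an alkene.

The sulfine is the same in the cyclobutyl member and the isopropoxy member: a chain of C7, S9 and O6, with C7 double-bonded to S9, a formal plus charge on S9 and a formal minus charge on O6. C7 carries one hydrogen and an isopropyl group. The two alkene carbons are alike in both members as well: C5 is a bare methylene end, double-bonded to C1, and C1 carries one hydrogen. The bond changes are shared too. C7 of the sulfine joins C1 of the alkene in a new C7-C1 bond, and O6 joins C5 in a new O6-C5 bond. C1-C5 drops to a single bond, and C7-S9 drops to a single bond. So two bonds form, and the chain and the alkene close up into one saturated five-membered ring running C7, S9, O6, C5, C1. The one group changed is the substituent on C1, an atom of the new C7-C1 bond. In the cyclobutyl member it is a four-membered carbon ring, tied to C1 through one of its ring carbons; in the isopropoxy member it is an isopropyl group tied to C1 through an oxygen atom. Each product keeps that group on C1, next to the isopropyl group on C7.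

Both kinds of energy are asked on one set of geometries, optimised at B3LYP-D3(BJ)/def2-SVP, with the harmonic frequencies from there; the zero of both barriers is the separated molecules; at 1.0 kcal/mol or less a gap counts as too close to call; the numbers compared are barriers at B3LYP-D3(BJ)/def2-SVP in the gas phase; zero-point-corrected means that the zero-point energy of the harmonic vibrations is added to the electronic energy.

For the cyclobutyl member the barrier in electronic energy is 11.1 kcal/mol, for the isopropoxy member it is 13.4 kcal/mol: the cyclobutyl member has the lower one, by 2.3 kcal/mol.

The cyclobutyl member comes to a barrier of 12.6 kcal/mol in the zero-point-corrected energy, the isopropoxy member to one of 15.0 kcal/mol: the two lie 2.4 kcal/mol apart, and the cyclobutyl member has the lower barrier.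

Between electronic energy and the zero-point-corrected energy the two barriers move by +1.5 kcal/mol (the cyclobutyl member) and +1.6 kcal/mol (the isopropoxy member): the gap (the isopropoxy member's barrier less the cyclobutyl member's) goes from +2.3 kcal/mol to +2.4 kcal/mol and so moves by 0.1 kcal/mol.

Over 436 counted pairs, made of 356 reactions of this class, the median size of a barrier's move is 1.5 kcal/mol, that of a gap's move 0.1 kcal/mol; 0.3 kcal/mol or less holds for eight of ten gaps; where the gap is called in electronic energy, in 297 pairs, the order holds in the zero-point-corrected energy in 288, turns in none and is too close to call in 9; this pair is among those counted.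

As for a further pair of this class, carry the gap over from electronic energy to the zero-point-corrected energy unchanged and allow 0.3 kcal/mol, which covers eight cases of ten; against a gap's 0.1 kcal/mol, a barrier's own median move is 1.5 kcal/mol: twice as much or more; these numbers are on the change of the kind of energy alone, not on how true the harmonic treatment is.

This pair's gap moves by 0.1 kcal/mol, within the 0.3 kcal/mol that eight of ten keep; the pair's order holds: the cyclobutyl member has the lower barrier in electronic energy and in the zero-point-corrected energy.

How often such an estimate holds was counted on some computed cases of the class; for further cases it may hold less often.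

The def2-SVP basis is too small for the bonds of oxidised sulfur. On the same geometries the more reliable ωB97M-V/def2-TZVP gives electronic barriers of 22.2 kcal/mol for the cyclobutyl member and 26.3 kcal/mol for the isopropoxy member.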